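Two bonds have to be made in `CO[c:3]1o[cH:2][cH:8][cH:6]1.Fc1cccc([CH:1]=[O:9])c1>>CO[C@:3]12O[C@H:2]([CH:8]=[CH:6]1)[O:9][C@@H:1]2c1cccc(F)c1`: C3-C1 forms and C2-O9 forms, while no pair of atoms joined in the drawing comes apart. The remaining changes are changes of bond type. C1-O9 drops to a single bond. In the furan ring C3-C6 drops to a single bond and C8-C2 drops to a single bond, while C6-C8 rises to a double bond. C3 and C2 are the two ring carbons that flank the furan oxygen, and C6 and C8 are the two ring carbons that link them on the other side. Reading the product along the new connections gives a closed ring through C3, C6, C8, C2, O9 and C1, and the furan oxygen stays bonded to both C3 and C2 as a one-atom bridge. C2 keeps its hydrogen and ends up bound to two oxygens. C1 keeps its hydrogen and its aryl ring, and it is now joined to C3 and to O9 by single bonds. C3 ends with four neighbours: the furan oxygen, C6, C1 and its substituent. C1, C2 and C3 are all stereocentres in the drawn product. In the calculation, the reacting atoms form a ring of six atoms at the transition state of each member.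

The aldehyde, `O=Cc1cccc(F)c1`, is one and the same in the five members, with its fluorine meta to the formyl carbon on the aryl ring. What varies is the group on C3 of the furan: methoxy in `CO[c:3]1[cH:6][cH:8][cH:2]o1`, bromo in `Br[c:3]1[cH:6][cH:8][cH:2]o1`, methylthio in `CS[c:3]1[cH:6][cH:8][cH:2]o1`, ethyl in `CC[c:3]1[cH:6][cH:8][cH:2]o1` and chloro in `Cl[c:3]1[cH:6][cH:8][cH:2]o1`. That group sits directly on a reacting atom. It stands one bond from C3, two bonds from C6 and from the furan oxygen, and three bonds from C2, counted through that oxygen. C2 itself bears a hydrogen in every member. The five groups sort by the atom bound to C3. Methoxy and methylthio attach through oxygen and sulfur respectively, and each of these atoms carries a methyl group. Bromo and chloro attach through a halogen atom that carries nothing further. Ethyl stands alone, attached through a methylene carbon. In each product the same atom stays on C3, now a saturated carbon.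

Three questions are open. How high is the barrier to this ring closure, and how does it respond to the group on C3? Which other quantity changes from member to member along with the barrier? What do the two forming bonds look like at the transition state?

Energies come in here. Here the level is ωB97M-V/def2-TZVP//B3LYP-D3(BJ)/def2-SVP in the gas phase, energies are told in electronic energy and a barrier is measured from the separated molecules, save where something else is named. Set the group bound through oxygen beside one halogen, and the barrier in electronic energy above the separated molecules at ωB97M-V/def2-TZVP//B3LYP-D3(BJ)/def2-SVP in the gas phase for the bromo member, 22.9 kcal/mol, is lower than that for the methoxy member, 24.2 kcal/mol. The other halogen and the carbon-bound group make the next pair, where the barrier in electronic energy above the separated molecules at ωB97M-V/def2-TZVP//B3LYP-D3(BJ)/def2-SVP in the gas phase for the ethyl member, 23.1 kcal/mol, and that for the chloro member, 23.0 kcal/mol, are about the same. For the furan bound through sulfur, the one that remains, the calculation gives a barrier for the methylthio member of 23.9 kcal/mol in electronic energy above the separated molecules at ωB97M-V/def2-TZVP//B3LYP-D3(BJ)/def2-SVP in the gas phase. The five furans span a range of 1.3 kcal/mol between the lowest and the highest value of the barrier in electronic energy above the separated molecules at ωB97M-V/def2-TZVP//B3LYP-D3(BJ)/def2-SVP in the gas phase in the series.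

Which other quantity changes from member to member along with the barrier? One to ask about is the energy of the whole reaction, from the two separate molecules on the left to the relaxed bicyclic product on the right. In rising order of the reaction energy in electronic energy between the separate, relaxed molecules of the two sides at ωB97M-V/def2-TZVP//B3LYP-D3(BJ)/def2-SVP in the gas phase: the methoxy member, -0.4 kcal/mol; the chloro member, 0.7 kcal/mol, and the bromo member, 0.8 kcal/mol, about the same; the ethyl member, 2.0 kcal/mol, and the methylthio member, 2.5 kcal/mol, about the same.

Turn now to the saddle point and the two distances there, C3-C1 and C2-O9. For the groups bound through oxygen and sulfur, the optimised structures have 1.96 Å for C3-C1 and 1.91 Å for C2-O9 at the transition state of the methoxy member and 1.96 Å for C3-C1 and 1.87 Å for C2-O9 at the transition state of the methylthio member. With a halogen on C3, the distances are 1.95 Å for C3-C1 and 1.90 Å for C2-O9 at the transition state of the bromo member and 1.94 Å for C3-C1 and 1.92 Å for C2-O9 at the transition state of the chloro member. The carbon-bound group gives 1.92 Å for C3-C1 and 1.92 Å for C2-O9 at the transition state of the ethyl member.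

Bond orders offer a second view of the same two bonds. The bond orders are of Wiberg's kind, in the IAO basis, at B3LYP-D3(BJ)/def2-SVP. How far have the forming bonds come at the saddle point? On average the two forming bonds stand at 53% of their change in bond order at the transition state of the methoxy member, and on average the two forming bonds stand at 54% of their change in bond order at the transition state of the methylthio member. On average the two forming bonds stand at 53% of their change in bond order at the transition state of the bromo member, and on average the two forming bonds stand at 53% of their change in bond order at the transition state of the chloro member. On average the two forming bonds stand at 54% of their change in bond order at the transition state of the ethyl member. Where does each saddle point stand on its path? The transition state is central in all five members. How evenly do the two forming bonds share the change? The groups bound through oxygen and sulfur give a synchronicity of 0.91 at the transition state of the methoxy member and a synchronicity of 0.93 at the transition state of the methylthio member. The two halogens give a synchronicity of 0.90 at the transition state of the bromo member and a synchronicity of 0.89 at the transition state of the chloro member, and the carbon-bound group gives a synchronicity of 0.88 at the transition state of the ethyl member.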